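The question is how high the barrier of the step `Fc1ccc([C:5]([CH:2]=[CH2:3])=[CH2:1])cc1.O=[N+]([O-])[CH:7]=[CH2:6]>>O=[N+]([O-])[C@H:7]1[CH2:3][CH:2]=[C:5](c2ccc(F)cc2)[CH2:1][CH2:6]1` stands, and how that height depends on the kind of energy and on the starting point of the count.

In the first molecule, `[CH2:3]=[CH:2][C:5](=[CH2:1])c1ccc(F)cc1`, the fluorophenyl group sits on C5, an inner carbon of the chain C1, C5, C2, C3, and the chain ends in the methylene carbons C1 and C3. In the second, `[CH2:6]=[CH:7][N+](=O)[O-]`, the nitro group sits on C7, next to the methylene end C6. Two bonds form, C3-C7 and C1-C6, and the product has a ring of six atoms that carries the nitro group on C7 and the fluorophenyl group on C5. C2-C5 rises to a double bond, C3-C2 and C5-C1 drop to single bonds, and C7-C6 drops to a single bond. As drawn, from left to right, this step is a Diels-Alder reaction. The transition state is endo with respect to the nitro group, and its reacting atoms form a ring of six.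

From the structures one would expect the nitro group as a strong acceptor and the aryl group as a donor to lower the barrier. The forecaster reasoned that the diene's need for a cisoid shape and a slight twist of the aryl group should add to it. The forecaster judged that the step should run downhill, with two pi bonds turned into two sigma bonds. The forecaster expected the aryl group to stay conjugated with the surviving double bond and the nitro group to change little.

For the height, unless something else is named, an energy here is an electronic energy at ωB97M-V/def2-TZVP on geometries from B3LYP-D3(BJ)/def2-SVP in the gas phase and a barrier is counted from the separated molecules. On that convention the step has a barrier that comes to 12.0 kcal/mol in electronic energy above the separated molecules at ωB97M-V/def2-TZVP//B3LYP-D3(BJ)/def2-SVP in the gas phase. The blind forecast of 14.0 kcal/mol for the barrier in electronic energy above the separated molecules at ωB97M-V/def2-TZVP//B3LYP-D3(BJ)/def2-SVP in the gas phase lies 2.0 kcal/mol over the calculated value and counts as a hit.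

The next kind of energy brings a barrier that comes to 13.9 kcal/mol in electronic energy with zero-point energy above the separated molecules at ωB97M-V/def2-TZVP//B3LYP-D3(BJ)/def2-SVP in the gas phase. Next comes a barrier that comes to 13.1 kcal/mol in enthalpy above the separated molecules at ωB97M-V/def2-TZVP//B3LYP-D3(BJ)/def2-SVP in the gas phase. The passage to free energy yields a barrier that comes to 27.7 kcal/mol in free energy (harmonic, 1 atm) above the separated molecules at ωB97M-V/def2-TZVP//B3LYP-D3(BJ)/def2-SVP in the gas phase. A separate handling of the low modes gives a barrier that comes to 28.2 kcal/mol in free energy (low modes after Grimme, 1 atm) above the separated molecules at ωB97M-V/def2-TZVP//B3LYP-D3(BJ)/def2-SVP in the gas phase. The standard state of a dissolved species is the fixed concentration to which its free energy refers. The harmonic treatment in that state gives a barrier that comes to 25.8 kcal/mol in free energy (harmonic, 1 M) above the separated molecules at ωB97M-V/def2-TZVP//B3LYP-D3(BJ)/def2-SVP in the gas phase. The Grimme treatment in that state gives a barrier that comes to 26.3 kcal/mol in free energy (low modes after Grimme, 1 M) above the separated molecules at ωB97M-V/def2-TZVP//B3LYP-D3(BJ)/def2-SVP in the gas phase.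

All of these count from the separated molecules. The two partners also form a complex at the reactant end of the path, and that minimum is a starting point of its own. That zero yields a barrier that comes to 16.0 kcal/mol in electronic energy above the complex of the two partners at ωB97M-V/def2-TZVP//B3LYP-D3(BJ)/def2-SVP in the gas phase. The free-energy count from the same zero shows a barrier that comes to 20.4 kcal/mol in free energy (harmonic, 1 atm) above the complex of the two partners at ωB97M-V/def2-TZVP//B3LYP-D3(BJ)/def2-SVP in the gas phase. Counted from the complex of the two partners the barrier in electronic energy at B3LYP-D3(BJ)/def2-SVP in the gas phase is 6.2 kcal/mol higher than counted from the separated molecules. The depth of the complex is no sharp number here: in a double-zeta basis close partners borrow each other's basis functions, and that lowers both the complex and the transition state by a few kcal/mol against the separated molecules.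

The step ends with a -52.0 kcal/mol reaction energy in electronic energy between the separate, relaxed molecules of the two sides at ωB97M-V/def2-TZVP//B3LYP-D3(BJ)/def2-SVP in the gas phase. The blind forecast of -40.0 kcal/mol for the reaction energy in electronic energy between the separate, relaxed molecules of the two sides at ωB97M-V/def2-TZVP//B3LYP-D3(BJ)/def2-SVP in the gas phase lies 12.0 kcal/mol over the calculated value. The path has a -47.7 kcal/mol reaction energy in electronic energy between the minima at the two ends of the path at ωB97M-V/def2-TZVP//B3LYP-D3(BJ)/def2-SVP in the gas phase. The same path also shows a -46.4 kcal/mol reaction energy in electronic energy between the minima at the two ends of the path at B3LYP-D3(BJ)/def2-SVP in the gas phase.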